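In `C[C:8](=[C:1]=O)C(C)C`, C8 carries a methyl group and an isopropyl group and is double-bonded to the carbonyl carbon C1. In `C=[C:9]=[O:4]`, the central carbon C9 bears a methylene end and the oxygen O4. Two bonds must form, C8-C9 and C1-O4. The product `C=C1OC(=O)[C@@]1(C)C(C)C` holds a four-membered ring.

As drawn, from left to right, this step is a [2+2] cycloaddition of two ketenes to a 4-alkylidene beta-lactone (the diketene type).

How high should the climb be? The forecaster reasoned that the methyl and isopropyl groups would make C8 more nucleophilic and would ease its approach to C9. It reasoned that the same groups on a quaternary ring carbon would also push the barrier up through nonbonded repulsion. The forecaster argued that two pi systems twisting into the ring would make the step demanding.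

What does the calculation say about that climb? Energies are given in electronic energy at ωB97M-V/def2-TZVP//B3LYP-D3(BJ)/def2-SVP in the gas phase, unless something else is named, and a barrier is counted from the separated molecules. For this saddle point the calculation gives a barrier of 18.5 kcal/mol in electronic energy above the separated molecules at ωB97M-V/def2-TZVP//B3LYP-D3(BJ)/def2-SVP in the gas phase. The blind forecast of 27.0 kcal/mol for the barrier in electronic energy above the separated molecules at ωB97M-V/def2-TZVP//B3LYP-D3(BJ)/def2-SVP in the gas phase lies 8.5 kcal/mol over the calculated value.

How much energy should the whole step release? The forecaster expected a clear gain since two weak cumulene pi bonds would be traded for a carbon-carbon bond and a carbon-oxygen bond. It assumed that the ring and the quaternary centre would hold back part of that gain.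

For the whole step the calculation arrives at a reaction energy of -31.5 kcal/mol in electronic energy between the separate, relaxed molecules of the two sides at ωB97M-V/def2-TZVP//B3LYP-D3(BJ)/def2-SVP in the gas phase. The blind forecast of -23.0 kcal/mol for the reaction energy in electronic energy between the separate, relaxed molecules of the two sides at ωB97M-V/def2-TZVP//B3LYP-D3(BJ)/def2-SVP in the gas phase lies 8.5 kcal/mol over the calculated value.

What becomes of the barrier when the kind of energy changes? One saddle point stands behind every number that comes next. Zero-point energy is the first correction, and with it the calculation arrives at a barrier of 20.7 kcal/mol in electronic energy with zero-point energy above the separated molecules at ωB97M-V/def2-TZVP//B3LYP-D3(BJ)/def2-SVP in the gas phase. Enthalpy comes next, with a barrier of 19.6 kcal/mol in enthalpy above the separated molecules at ωB97M-V/def2-TZVP//B3LYP-D3(BJ)/def2-SVP in the gas phase.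

The free energy of activation is the difference in free energy between the transition state and the starting molecules, the quantity that governs the rate of a step. The harmonic treatment gives it as a barrier of 33.5 kcal/mol in free energy (harmonic, 1 atm) above the separated molecules at ωB97M-V/def2-TZVP//B3LYP-D3(BJ)/def2-SVP in the gas phase. Treating the low modes after Grimme leaves a barrier of 33.4 kcal/mol in free energy (low modes after Grimme, 1 atm) above the separated molecules at ωB97M-V/def2-TZVP//B3LYP-D3(BJ)/def2-SVP in the gas phase.

The standard state is the remaining choice: the harmonic treatment then stands at a barrier of 31.6 kcal/mol in free energy (harmonic, 1 M) above the separated molecules at ωB97M-V/def2-TZVP//B3LYP-D3(BJ)/def2-SVP in the gas phase, and the treatment after Grimme at a barrier of 31.5 kcal/mol in free energy (low modes after Grimme, 1 M) above the separated molecules at ωB97M-V/def2-TZVP//B3LYP-D3(BJ)/def2-SVP in the gas phase.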